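Notes to self, bonds to make in `C/[CH:4]=[CH:8]/[CH:6]=[CH:2]/Cl.CCOC[CH:1]=[O:3]>>CCOC[C@@H:1]1[C@@H:4](C)[CH:8]=[CH:6][C@@H:2](Cl)[O:3]1`: C4-C1 and C2-O3 are the two that form, and no bond breaks outright. C1-O3 drops to a single bond. C4-C8 drops to a single bond, C6-C2 drops to a single bond, and C8-C6 rises to a double bond. Reading the drawing, C4 carries the methyl group, C2 carries the chlorine, and C1 carries the ethoxymethyl chain. In the product, C1, C4, C8, C6, C2 and O3 make up a six-membered ring.

As drawn, from left to right, this step is a hetero-Diels-Alder reaction of a diene with a heterodienophile.

The geometries come from B3LYP-D3(BJ)/def2-SVP: the saddle point and the minima on both sides were optimised there, in gas phase. At the saddle point the reacting atoms form a ring of six atoms, and the shape is exo. Every other level in these notes is a single point on those geometries.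

So, three things to pin down. How high does this saddle point stand above the two molecules? What is the reaction energy? And how far do those two numbers differ from level to level while the structures stay fixed?

Unless something else is named, barriers are counted from the separated molecules and given in electronic energy, in the gas phase, at B3LYP-D3(BJ)/def2-SVP.

Start with the geometry's own level, where the calculation gives a 21.3 kcal/mol barrier in electronic energy above the separated molecules at B3LYP-D3(BJ)/def2-SVP in the gas phase. For the whole step, the same level has a reaction energy of -31.9 kcal/mol in electronic energy between the separate, relaxed molecules of the two sides at B3LYP-D3(BJ)/def2-SVP in the gas phase.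

Now a second functional, taken with one basis set and then with another. The single point on the saddle structure comes out at a 23.8 kcal/mol barrier in electronic energy above the separated molecules at M06-2X/6-31G(d)//B3LYP-D3(BJ)/def2-SVP in the gas phase. The two ends of the step are then separated by a reaction energy of -37.5 kcal/mol in electronic energy between the separate, relaxed molecules of the two sides at M06-2X/6-31G(d)//B3LYP-D3(BJ)/def2-SVP in the gas phase. From B3LYP-D3(BJ)/def2-SVP to M06-2X/6-31G(d)//B3LYP-D3(BJ)/def2-SVP the barrier, counted from the separated molecules, rises by 2.5 kcal/mol; both barriers are in electronic energy in the gas phase.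

Same functional, other basis set: here I note a 26.1 kcal/mol barrier in electronic energy above the separated molecules at M06-2X/6-311+G(d,p)//B3LYP-D3(BJ)/def2-SVP in the gas phase. The step itself comes with a reaction energy of -33.5 kcal/mol in electronic energy between the separate, relaxed molecules of the two sides at M06-2X/6-311+G(d,p)//B3LYP-D3(BJ)/def2-SVP in the gas phase. From B3LYP-D3(BJ)/def2-SVP to M06-2X/6-311+G(d,p)//B3LYP-D3(BJ)/def2-SVP the barrier, counted from the separated molecules, rises by 4.8 kcal/mol; both barriers are in electronic energy in the gas phase.

The remaining entry in my notes is a third functional with its own basis set. Its single point gives a 29.7 kcal/mol barrier in electronic energy above the separated molecules at ωB97X-D/def2-TZVP//B3LYP-D3(BJ)/def2-SVP in the gas phase. For the step, write down a reaction energy of -28.9 kcal/mol in electronic energy between the separate, relaxed molecules of the two sides at ωB97X-D/def2-TZVP//B3LYP-D3(BJ)/def2-SVP in the gas phase. From B3LYP-D3(BJ)/def2-SVP to ωB97X-D/def2-TZVP//B3LYP-D3(BJ)/def2-SVP the barrier, counted from the separated molecules, rises by 8.4 kcal/mol; both barriers are in electronic energy in the gas phase.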